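A: Read the two molecules as drawn. `FC(F)(F)c1ccc(-n2ncnn2)cc1` has a 4-(trifluoromethyl)phenyl group on a five-membered ring of four nitrogens and one carbon, and `FC(F)n1ncnn1` has a difluoromethyl group at the same ring position.

B: Where does that position stand relative to the bonds that change?

A: Here is the step for the aryl compound: `FC(F)(F)c1ccc(-[n:4]2[n:2][cH:9][n:7][n:6]2)cc1>>FC(F)(F)c1ccc([N-:4][N+:2]#[CH:9])cc1.[N:7]#[N:6]`. C9-N7 breaks and N4-N6 breaks, so N6 and N7 leave as dinitrogen. The group stands on N4, an atom that loses a bond. As drawn, N4 ends with a formal negative charge beside N2 with a formal positive one.

B: And the difluoromethyl compound?

A: The same two bonds break, with N4 bearing its own group.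

B: What would one expect from the structures alone?

A: The forecaster reasoned that the barrier would depend on how well the group on N4 carries the negative charge arriving on that nitrogen. The aryl ring should spread that charge over its pi system, and the para trifluoromethyl group should pull it further. The difluoromethyl group should help only through its single bonds, and that help should be weaker than delocalization over a pi system. The forecaster concluded that the 4-(trifluoromethyl)phenyl member would have the lower barrier and guessed a size for the gap.

B: For the energies, unless the sentence names something else, read every energy as electronic energy at ωB97M-V/def2-TZVP on geometries from B3LYP-D3(BJ)/def2-SVP in the gas phase and every barrier as measured from the reactant at its lowest located minimum.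

A: The blind forecast that the 4-(trifluoromethyl)phenyl member would have the lower barrier does not hold: the barrier in electronic energy above the reactant at its lowest located minimum at ωB97M-V/def2-TZVP//B3LYP-D3(BJ)/def2-SVP in the gas phase for the 4-(trifluoromethyl)phenyl member, 46.8 kcal/mol, is higher than that for the difluoromethyl member, 43.4 kcal/mol.

B: And the size of the gap?

A: The blind forecast of 3.0 kcal/mol for the gap by which the 4-(trifluoromethyl)phenyl member would lie below the other, both barriers taken in electronic energy above the reactant at its lowest located minimum at ωB97M-V/def2-TZVP//B3LYP-D3(BJ)/def2-SVP in the gas phase, came out 6.4 kcal/mol too large.

B: What then separates the two barriers?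

A: The barrier in electronic energy above the reactant at its lowest located minimum at ωB97M-V/def2-TZVP//B3LYP-D3(BJ)/def2-SVP in the gas phase of the 4-(trifluoromethyl)phenyl member lies 3.4 kcal/mol above that of the difluoromethyl member.

B: Now the two transition states. Which bond do we take up now?

A: The group stands on N4. The bond to ask about now is N4-N6. Bond orders are Wiberg bond orders in the IAO basis and charges are IAO charges, at B3LYP-D3(BJ)/def2-SVP. In the optimised structures, N4-N6 at the transition state of the difluoromethyl member, 2.25 Å, is shorter than that bond at the transition state of the 4-(trifluoromethyl)phenyl member, 2.29 Å.

B: And the other breaking bond, C9-N7, with the two nitrogens that leave?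

A: The two members are about the same in the C9-N7 distance, the charge on N6 and the charge on N7, all at the transition state.

B: That leaves N4 itself. What charge does it carry?

A: The charge on N4 at the transition state of the difluoromethyl member, -0.25 e, is more negative than that at the transition state of the 4-(trifluoromethyl)phenyl member, -0.18 e.

B: Where do the two saddle points stand along the path?

A: The transition state is late in both members.

B: And where does each step end?

A: The reaction energy in electronic energy between the separate, relaxed molecules of the two sides at ωB97M-V/def2-TZVP//B3LYP-D3(BJ)/def2-SVP in the gas phase for the 4-(trifluoromethyl)phenyl member, 20.8 kcal/mol, is higher than that for the difluoromethyl member, 16.3 kcal/mol.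

B: What do the energies look like at the method used for the geometries?

A: The barrier in electronic energy above the reactant at its lowest located minimum at B3LYP-D3(BJ)/def2-SVP in the gas phase for the difluoromethyl member, 37.8 kcal/mol, is lower than that for the 4-(trifluoromethyl)phenyl member, 39.3 kcal/mol.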